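A: Start with what is drawn, `CNC(=O)/[CH:4]=[CH:6]\[O:1][CH2:3][CH:2]=[CH2:9]`. C4 carries the methyl amide group. C6 is its partner in the carbon-carbon double bond and carries the ether oxygen O1. O1 is bonded to the methylene carbon C3, and C3 leads on through C2 to the terminal methylene carbon C9.

B: So C4 and C9 stand at the two ends of that chain. Which bonds have to change?

A: C4-C9 forms and O1-C3 breaks. C6-O1 rises to a double bond, and C3-C2 rises to a double bond. C4-C6 drops to a single bond, and C2-C9 drops to a single bond. The product as drawn is `[CH2:3]=[CH:2][CH2:9][C@@H:4]([CH:6]=[O:1])C(=O)NC`. C4 now bears the methyl amide group, the aldehyde carbon C6 and an allyl chain.

B: Do the two paths differ in those bonds?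

A: All six changes belong to both paths. The reacting atoms C4, C6, O1, C3, C2 and C9 form a ring of six atoms at the transition state. The paths go by the shape of that ring: chair on one, boat on the other, both with the amide carbonyl group s-trans to the C4-C6 double bond.

B: What did the forecaster make of the two shapes from the structures alone?

A: The forecaster reasoned that the boat would bring the two allylic halves face to face. It reasoned that this would bring repulsion between their filled orbitals and eclipsing of the hydrogens on C4 and C9. The forecaster thought that the chair would stagger everything. It thought that the amide on C4 would be forced pseudoaxial in the chair. The forecaster reasoned that this would cost the chair part of its advantage. The forecaster argued that the boat would be penalised less by the amide. The forecaster expected that the chair path would have the lower barrier and judged the size of the gap as well. Barriers are counted from the reactant at its lowest located minimum; unless something else is named they are given in electronic energy, in the gas phase, at ωB97M-V/def2-TZVP//B3LYP-D3(BJ)/def2-SVP. On the two barriers, the blind forecast that the chair path would have the lower barrier holds: the barrier in electronic energy above the reactant at its lowest located minimum at ωB97M-V/def2-TZVP//B3LYP-D3(BJ)/def2-SVP in the gas phase on the boat path, 32.9 kcal/mol, is higher than that on the chair path, 28.5 kcal/mol. The blind forecast of 4.0 kcal/mol for the gap by which the chair path would lie below the other, both barriers taken in electronic energy above the reactant at its lowest located minimum at ωB97M-V/def2-TZVP//B3LYP-D3(BJ)/def2-SVP in the gas phase, came out 0.4 kcal/mol too small, which counts as a hit.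

B: How do the two paths stand against each other in the calculation?

A: In the calculation, the barrier in electronic energy above the reactant at its lowest located minimum at ωB97M-V/def2-TZVP//B3LYP-D3(BJ)/def2-SVP in the gas phase of the chair path lies 4.4 kcal/mol below that of the boat path. The chair path is favoured over the boat path, of the paths computed.

B: Do the geometry calculations carry barriers of their own?

A: They do: the barrier in electronic energy above the reactant at its lowest located minimum at B3LYP-D3(BJ)/def2-SVP in the gas phase on the chair path, 22.8 kcal/mol, is lower than that on the boat path, 26.8 kcal/mol.

B: And from reactant to product?

A: Computed from end to end, the reaction energy in electronic energy between the separate, relaxed molecules of the two sides at ωB97M-V/def2-TZVP//B3LYP-D3(BJ)/def2-SVP in the gas phase on the boat path, -17.2 kcal/mol, and that on the chair path, -17.3 kcal/mol, are about the same.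

B: Now the saddle points. How far has each bond come?

A: By bond order is meant the Wiberg bond order in the IAO basis, by charge the IAO charge, at B3LYP-D3(BJ)/def2-SVP. The chair path shows lengths of 2.44 Å for C4-C9 and 1.96 Å for O1-C3 at the chair transition state. O1-C3 is further along than C4-C9 at the chair transition state. The boat path comes to lengths of 2.54 Å for C4-C9 and 2.06 Å for O1-C3 at the boat transition state. O1-C3 is further along than C4-C9 at the boat transition state.

B: Where do they stand on their paths?

A: The transition state is central in both paths.

B: And the charges on the ring atoms?

A: Placed side by side, the two paths are about the same in the charge on C4, the charge on O1, the charge on C3 and the charge on C9, all at the transition state.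

B: Then take the two distances one at a time, across the pair.

A: C4-C9 at the chair transition state, 2.44 Å, is shorter than that bond at the boat transition state, 2.54 Å. For the breaking bond, O1-C3 at the boat transition state, 2.06 Å, is longer than that bond at the chair transition state, 1.96 Å.

B: Does the C4-C9 distance at the transition state go along with the barrier here?

A: In this pair the lower barrier in electronic energy above the reactant at its lowest located minimum at ωB97M-V/def2-TZVP//B3LYP-D3(BJ)/def2-SVP in the gas phase goes with the shorter C4-C9 distance at the transition state.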